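`CC(C)[C:2]1=[C:7](C(F)(F)F)[CH2:4][N:3]=[N:9][CH2:8]1>>CC(C)[C:2]([C:7](C(F)(F)F)=[CH2:4])=[CH2:8].[N:3]#[N:9]`

`COC(=O)[C:2]1=[C:7](C(F)(F)F)[CH2:4][N:3]=[N:9][CH2:8]1>>COC(=O)[C:2]([C:7](C(F)(F)F)=[CH2:4])=[CH2:8].[N:3]#[N:9]`

As drawn, from left to right, either reaction is a retro-Diels-Alder loss of dinitrogen from a 3,6-dihydropyridazine to a diene.

Common to both reactions is the six-membered ring, which runs C2, C7, C4, N3, N9, C8 and back to C2. A double bond joins C2 to C7, another joins N3 to N9, and C4 and C8 are methylene carbons, each bonded to one ring nitrogen. C7 carries a trifluoromethyl group in the isopropyl member and in the methoxycarbonyl member alike. Two bonds break, C4-N3 and C8-N9, and no bond forms between atoms that were apart. In the drawn products, C4-C7 rises to a double bond, C2-C8 rises to a double bond, C7-C2 drops to a single bond and N9-N3 rises to a triple bond. The one group that is changed stands on C2: an isopropyl group in the isopropyl member, a methoxycarbonyl group in the methoxycarbonyl member. C2 loses no neighbour and gains none, and it is bonded directly to C8, which loses its bond to N9; C4, the other carbon that loses a nitrogen, is joined to C7, the ring neighbour of C2. The products are dinitrogen, from N3 and N9, and an open-chain diene with methylene ends at C4 and C8, its inner carbons C7 and C2 bearing the trifluoromethyl group and the changed group.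

One set of geometries, from the gas phase, serves both media; at 1.0 kcal/mol or less a gap counts as too close to call; every barrier below is an electronic energy at B3LYP-D3(BJ)/def2-SVP; the two barriers have one kind of zero: the reactant at its lowest located minimum.

In the gas phase one finds a barrier of 10.7 kcal/mol for the isopropyl member and of 9.0 kcal/mol for the methoxycarbonyl member; the gap is 1.7 kcal/mol, and the lower barrier is the methoxycarbonyl member's.

In a conductor-like polarizable continuum model of toluene the calculation gives 11.9 kcal/mol for the isopropyl member and 9.8 kcal/mol for the methoxycarbonyl member: the methoxycarbonyl member has the lower one, by 2.1 kcal/mol.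

With the change of medium the isopropyl member's barrier moves by +1.2 kcal/mol and the methoxycarbonyl member's by +0.8 kcal/mol; taken as the methoxycarbonyl member's barrier less the isopropyl member's, the gap is -1.7 kcal/mol in the gas phase and -2.1 kcal/mol in the conductor-like model of toluene, a move of 0.4 kcal/mol.

Among 315 counted pairs that 253 reactions of the class form, a gap moves by 0.2 kcal/mol in the median where a barrier moves by 1.1 kcal/mol (sizes alone), and by 0.4 kcal/mol or less in eight pairs of ten; counted over the 144 pairs whose gap is called in the gas phase: the same order in the conductor-like model of toluene in 127, the other order in none, too close to call in 17; the count holds this pair too.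

Where a further pair of the class comes in, take the gap in the gas phase as the estimate of the gap in the conductor-like model of toluene, usually to within 0.4 kcal/mol; the barriers themselves move at least twice as far: 1.1 kcal/mol in the median against 0.2 kcal/mol; what is counted is how the change of medium carries through a pair, not the error of the continuum model.

With 0.4 kcal/mol, the move of this pair's gap lies within the 0.4 kcal/mol that eight of ten keep; the pair's order holds: the methoxycarbonyl member has the lower barrier in the gas phase and in the conductor-like model of toluene.

How often such an estimate holds was counted on some computed cases of the class; for further cases it may hold less often.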